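`C[C:9]1=[C:10](C(F)F)[CH2:5][CH:7]=[CH:8][CH2:3]1`

What is the barrier of this step, and how does its number depend on the kind of energy, the level of theory and the medium? The methyl group sits on C9 and the difluoromethyl group on C10, the two carbons of one ring double bond. C5 stands next to C10 and C3 next to C9, and these two saturated ring carbons carry H5 and H3. The reaction as drawn is `C[C:9]1=[C:10](C(F)F)[CH2:5][CH:7]=[CH:8][CH2:3]1>>C[c:9]1[c:10](C(F)F)[cH:5][cH:7][cH:8][cH:3]1.[H][H]`.

As drawn, from left to right, this step is a loss of dihydrogen from a cyclohexa-1,4-diene to an arene.

H5-C5 and C3-H3 break, and H5-H3 forms. The forecaster pictured one saddle point at which both hydrogens would leave the ring in a single event. The forecaster reasoned that the barrier would come from the strong bonds C3-H3 and H5-C5 breaking before the ring gained the stabilization of an arene. The forecaster thought the methyl and difluoromethyl groups would change the barrier only marginally. The forecaster argued that the gain of the arene ring would outweigh the cost of trading the two breaking bonds for H5-H3 and one further pi bond. The forecaster concluded that the step would be downhill in electronic energy, with the two groups again having little effect.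

What follows is electronic energy at ωB97M-V/def2-TZVP on geometries from B3LYP-D3(BJ)/def2-SVP in the gas phase wherever nothing else is named, with each barrier counted from the reactant at its lowest located minimum. The calculation gives a 51.0 kcal/mol barrier in electronic energy above the reactant at its lowest located minimum at ωB97M-V/def2-TZVP//B3LYP-D3(BJ)/def2-SVP in the gas phase. The blind forecast of 43.0 kcal/mol for the barrier in electronic energy above the reactant at its lowest located minimum at ωB97M-V/def2-TZVP//B3LYP-D3(BJ)/def2-SVP in the gas phase came out 8.0 kcal/mol too low.

Zero-point energy is the vibrational energy that a molecule keeps even in its lowest state. With it included, the climb stands as a 46.3 kcal/mol barrier in electronic energy with zero-point energy above the reactant at its lowest located minimum at ωB97M-V/def2-TZVP//B3LYP-D3(BJ)/def2-SVP in the gas phase. Enthalpy comes next, with a 45.8 kcal/mol barrier in enthalpy above the reactant at its lowest located minimum at ωB97M-V/def2-TZVP//B3LYP-D3(BJ)/def2-SVP in the gas phase. Free energy brings a 46.8 kcal/mol barrier in free energy (harmonic, 1 atm) above the reactant at its lowest located minimum at ωB97M-V/def2-TZVP//B3LYP-D3(BJ)/def2-SVP in the gas phase. The treatment of low modes brings in a 46.7 kcal/mol barrier in free energy (low modes after Grimme, 1 atm) above the reactant at its lowest located minimum at ωB97M-V/def2-TZVP//B3LYP-D3(BJ)/def2-SVP in the gas phase. The standard state is the final change, and the harmonic treatment then has a 46.8 kcal/mol barrier in free energy (harmonic, 1 M) above the reactant at its lowest located minimum at ωB97M-V/def2-TZVP//B3LYP-D3(BJ)/def2-SVP in the gas phase. The treatment of low modes then has a 46.7 kcal/mol barrier in free energy (low modes after Grimme, 1 M) above the reactant at its lowest located minimum at ωB97M-V/def2-TZVP//B3LYP-D3(BJ)/def2-SVP in the gas phase.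

The next question is the method applied to fixed structures. Keeping the structures of the saddle point and of the minima on both sides as B3LYP-D3(BJ)/def2-SVP gave them, the barrier in electronic energy above the reactant at its lowest located minimum in the gas phase is 47.3 kcal/mol at B3LYP-D3(BJ)/def2-SVP, 47.9 kcal/mol at B3LYP-D3(BJ)/def2-TZVP, 52.6 kcal/mol at M06-2X/6-31G(d), 52.0 kcal/mol at ωB97X-D/def2-SVP and 51.0 kcal/mol at ωB97M-V/def2-TZVP. Staying with the functional of the geometries, in electronic energy in the gas phase, the change from B3LYP-D3(BJ)/def2-SVP to B3LYP-D3(BJ)/def2-TZVP//B3LYP-D3(BJ)/def2-SVP moves the barrier, counted from the reactant at its lowest located minimum, by 0.6 kcal/mol, which counts as about the same. For the first of the other functionals, in electronic energy in the gas phase, the change from B3LYP-D3(BJ)/def2-SVP to M06-2X/6-31G(d)//B3LYP-D3(BJ)/def2-SVP raises the barrier, counted from the reactant at its lowest located minimum, by 5.3 kcal/mol. For the second, in electronic energy in the gas phase, the change from B3LYP-D3(BJ)/def2-SVP to ωB97X-D/def2-SVP//B3LYP-D3(BJ)/def2-SVP raises the barrier, counted from the reactant at its lowest located minimum, by 4.7 kcal/mol.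

Solvent models come at the end of the comparison: going from the gas phase to a conductor-like polarizable continuum model of acetonitrile at B3LYP-D3(BJ)/def2-SVP, in electronic energy, moves the barrier, counted from the reactant at its lowest located minimum, by 0.2 kcal/mol, which counts as about the same, and going from the gas phase to the SMD (solvation model based on density) continuum model of acetonitrile at B3LYP-D3(BJ)/def2-SVP, in electronic energy, moves the barrier, counted from the reactant at its lowest located minimum, by 0.0 kcal/mol, which counts as about the same. Beside these stand two further solvent shifts: going from the gas phase to a conductor-like polarizable continuum model of toluene at B3LYP-D3(BJ)/def2-SVP, in electronic energy, moves the barrier, counted from the reactant at its lowest located minimum, by 0.1 kcal/mol, which counts as about the same, and going from the gas phase to the SMD (solvation model based on density) continuum model of toluene at B3LYP-D3(BJ)/def2-SVP, in electronic energy, moves the barrier, counted from the reactant at its lowest located minimum, by 0.2 kcal/mol, which counts as about the same.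

That leaves the place where the step leads. The path closes with a reaction energy of -0.2 kcal/mol in electronic energy between the minima at the two ends of the path at ωB97M-V/def2-TZVP//B3LYP-D3(BJ)/def2-SVP in the gas phase. The geometry's own method has a reaction energy of -4.0 kcal/mol in electronic energy between the minima at the two ends of the path at B3LYP-D3(BJ)/def2-SVP in the gas phase. The step also has a reaction energy of 2.2 kcal/mol in electronic energy between the separate, relaxed molecules of the two sides at ωB97M-V/def2-TZVP//B3LYP-D3(BJ)/def2-SVP in the gas phase. The blind forecast of -6.0 kcal/mol for the reaction energy in electronic energy between the separate, relaxed molecules of the two sides at ωB97M-V/def2-TZVP//B3LYP-D3(BJ)/def2-SVP in the gas phase came out 8.2 kcal/mol too low.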